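What sits on the reacting atoms, as drawn? In `CCC/[C:9](C)=[S+:1]/[O-:2]`, C9 carries a propyl and a methyl group and is double-bonded to S1, and S1 bears O2; S1 has a formal positive charge and O2 a formal negative one. In `c1coc(C[C:4]#[CH:3])n1`, C3 is the bare end of the triple bond, with its one hydrogen, and C4 carries a methylene linked to an oxazole ring.

What must change? C9 and O2 each have to bond to an alkyne carbon, closing a five-membered ring of C9, S1, O2, C3 and C4, and C9-S1 drops to a single bond and C3-C4 to a double bond. The drawing leaves one thing undecided: which alkyne carbon goes to which end. The two answers are distinct paths. The path named substituted carbon at oxygen forms C9-C3 and O2-C4: `CCC/[C:9](C)=[S+:1]/[O-:2].c1coc(C[C:4]#[CH:3])n1>>CCC[C@@:9]1(C)[S:1][O:2][C:4](Cc2ncco2)=[CH:3]1`. The path named substituted carbon at carbon forms C9-C4 and O2-C3: `CCC/[C:9](C)=[S+:1]/[O-:2].c1coc(C[C:4]#[CH:3])n1>>CCC[C@:9]1(C)[S:1][O:2][CH:3]=[C:4]1Cc1ncco1`.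

Can the structures alone separate them? The forecaster reasoned that C9-C4 would press the propyl and methyl groups against the arm on C4. It reasoned that C9-C3 would put the bare carbon next to C9 and would leave the arm beside the small oxygen. It thought that C3 would carry the larger lobe of the occupied orbital. The forecaster argued that C9 would be the electrophilic end of the dipole. The best overlap should then pair C9 with C3 and leave O2 to bond to C4. The forecaster expected that the substituted carbon at oxygen path would have the lower barrier. It guessed a definite size for the gap as well.

What follows is electronic energy at ωB97M-V/def2-TZVP on geometries from B3LYP-D3(BJ)/def2-SVP in the gas phase wherever nothing else is named, with each barrier counted from the separated molecules. The ranking of the two barriers: the blind forecast that the substituted carbon at oxygen path would have the lower barrier holds: the barrier in electronic energy above the separated molecules at ωB97M-V/def2-TZVP//B3LYP-D3(BJ)/def2-SVP in the gas phase on the substituted carbon at oxygen path, 22.8 kcal/mol, is lower than that on the substituted carbon at carbon path, 24.1 kcal/mol. The blind forecast of 2.5 kcal/mol for the gap by which the substituted carbon at oxygen path would lie below the other, both barriers taken in electronic energy above the separated molecules at ωB97M-V/def2-TZVP//B3LYP-D3(BJ)/def2-SVP in the gas phase, came out 1.2 kcal/mol too large, which counts as a hit.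

Those are heights only. What do the two saddle points look like? By bond order is meant the Wiberg bond order in the IAO basis, at B3LYP-D3(BJ)/def2-SVP. How far apart do the reacting atoms stand? The optimised structures show lengths of 2.15 Å for C9-C3 and 2.23 Å for O2-C4 at the transition state of the substituted carbon at oxygen path, against lengths of 2.32 Å for C9-C4 and 2.06 Å for O2-C3 at the transition state of the substituted carbon at carbon path. How much of the bonding has happened at those points? The mean share of their change in bond order that the two forming bonds have made at the transition state of the substituted carbon at oxygen path, 31%, and that at the transition state of the substituted carbon at carbon path, 31%, are about the same, and the transition state is early in both paths.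

Do the two new bonds keep pace on each path? The synchronicity at the transition state of the substituted carbon at carbon path, 0.99, is larger than that at the transition state of the substituted carbon at oxygen path, 0.81. C9-C4 and O2-C3 are about equally far along at the transition state of the substituted carbon at carbon path.

Which path comes out ahead, and by what margin? The substituted carbon at oxygen path is favoured over the substituted carbon at carbon path, of the paths computed. The barrier in electronic energy above the separated molecules at ωB97M-V/def2-TZVP//B3LYP-D3(BJ)/def2-SVP in the gas phase of the substituted carbon at carbon path lies 1.3 kcal/mol above that of the substituted carbon at oxygen path.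

Do the two products differ as well? The reaction energy in electronic energy between the separate, relaxed molecules of the two sides at ωB97M-V/def2-TZVP//B3LYP-D3(BJ)/def2-SVP in the gas phase on the substituted carbon at carbon path, -49.6 kcal/mol, is higher than that on the substituted carbon at oxygen path, -51.0 kcal/mol.

A last check on the two barriers remains. The barrier in electronic energy above the separated molecules at B3LYP-D3(BJ)/def2-SVP in the gas phase on the substituted carbon at oxygen path, 12.9 kcal/mol, and that on the substituted carbon at carbon path, 13.4 kcal/mol, are about the same.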